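`C/[CH:4]=[CH:5]/[CH:3]=[CH2:1].FC[CH:2]=[O:6]`

Two groups sit beside the reacting atoms: a methyl group on C4, at one end of the diene unit in `C/[CH:4]=[CH:5]/[CH:3]=[CH2:1]`, and a fluoromethyl group on C2, the carbonyl carbon of `FC[CH:2]=[O:6]`. The opposite end of the diene unit, C1, is a plain methylene end, and O6 carries no group. The step as drawn is `C/[CH:4]=[CH:5]/[CH:3]=[CH2:1].FC[CH:2]=[O:6]>>C[C@@H:4]1[CH:5]=[CH:3][CH2:1][O:6][C@@H:2]1CF`. As drawn, from left to right, this step is a hetero-Diels-Alder reaction of a diene with a heterodienophile.

Two bonds form, C4-C2 and C1-O6, and the product carries a six-membered ring of C4, C5, C3, C1, O6 and C2. C5-C3 rises to a double bond. C4-C5 and C3-C1 each drop to a single bond, and C2-O6 drops to a single bond. At the saddle point the reacting atoms form a ring of six atoms, and its shape is endo. The saddle point and the minima on both sides were optimised at B3LYP-D3(BJ)/def2-SVP in gas phase; every other level named here is a single point on those geometries. How high is the barrier at each level? And how far does each single point stand from the level of the geometry?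

What follows is electronic energy at B3LYP-D3(BJ)/def2-SVP in the gas phase, with each barrier counted from the separated molecules, wherever nothing else is named. For the barrier, the calculation supplies one number per level: keeping the structures of the saddle point and of the minima on both sides as B3LYP-D3(BJ)/def2-SVP gave them, the barrier in electronic energy above the separated molecules in the gas phase is 17.0 kcal/mol at B3LYP-D3(BJ)/def2-SVP, 24.7 kcal/mol at B3LYP/6-31G(d), 21.2 kcal/mol at M06-2X/6-311+G(d,p), 22.7 kcal/mol at M06-2X/def2-TZVP, 23.4 kcal/mol at ωB97X-D/6-311+G(d,p) and 25.1 kcal/mol at ωB97X-D/def2-TZVP.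

What of the energy between the two sides? The level of the geometry yields a -27.9 kcal/mol reaction energy at B3LYP-D3(BJ)/def2-SVP in the gas phase, in electronic energy, between the separate, relaxed molecules of the two sides. The single points begin with a -20.6 kcal/mol reaction energy at B3LYP/6-31G(d)//B3LYP-D3(BJ)/def2-SVP in the gas phase, in electronic energy, between the separate, relaxed molecules of the two sides. Next in the series stands a -30.2 kcal/mol reaction energy at M06-2X/6-311+G(d,p)//B3LYP-D3(BJ)/def2-SVP in the gas phase, in electronic energy, between the separate, relaxed molecules of the two sides, and then a -29.0 kcal/mol reaction energy at M06-2X/def2-TZVP//B3LYP-D3(BJ)/def2-SVP in the gas phase, in electronic energy, between the separate, relaxed molecules of the two sides. The series continues with a -27.4 kcal/mol reaction energy at ωB97X-D/6-311+G(d,p)//B3LYP-D3(BJ)/def2-SVP in the gas phase, in electronic energy, between the separate, relaxed molecules of the two sides. It closes with a -26.2 kcal/mol reaction energy at ωB97X-D/def2-TZVP//B3LYP-D3(BJ)/def2-SVP in the gas phase, in electronic energy, between the separate, relaxed molecules of the two sides.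

Now the shifts of the barrier, level by level, in the same order of names. With B3LYP-D3(BJ)/def2-SVP as the reference, B3LYP/6-31G(d)//B3LYP-D3(BJ)/def2-SVP gives a barrier, counted from the separated molecules, that is 7.7 kcal/mol higher, in electronic energy in the gas phase. Next in the series, with B3LYP-D3(BJ)/def2-SVP as the reference, M06-2X/6-311+G(d,p)//B3LYP-D3(BJ)/def2-SVP gives a barrier, counted from the separated molecules, that is 4.2 kcal/mol higher, in electronic energy in the gas phase. For the neighbouring basis set, with B3LYP-D3(BJ)/def2-SVP as the reference, M06-2X/def2-TZVP//B3LYP-D3(BJ)/def2-SVP gives a barrier, counted from the separated molecules, that is 5.7 kcal/mol higher, in electronic energy in the gas phase. The series continues here: with B3LYP-D3(BJ)/def2-SVP as the reference, ωB97X-D/6-311+G(d,p)//B3LYP-D3(BJ)/def2-SVP gives a barrier, counted from the separated molecules, that is 6.4 kcal/mol higher, in electronic energy in the gas phase. At its close, with B3LYP-D3(BJ)/def2-SVP as the reference, ωB97X-D/def2-TZVP//B3LYP-D3(BJ)/def2-SVP gives a barrier, counted from the separated molecules, that is 8.1 kcal/mol higher, in electronic energy in the gas phase.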